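Student: What has to happen to the bonds in `COC(=O)Oc1cccc([C:7]#[N+:3][S-:6])c1.C[CH:4]=[CH2:8]>>COC(=O)Oc1cccc([C:7]2=[N:3][S:6][CH2:8][C@H:4]2C)c1`?

Tutor: Let us take it slowly, from the structures. Two bonds have to be made: C7-C4 and S6-C8. No drawn bond has to be cut outright. Two bonds stay in place but change as drawn: C4-C8 drops to a single bond, and C7-N3 is drawn triple on the left and double on the right.

Now see who these atoms are. On the left stands `COC(=O)Oc1cccc([C:7]#[N+:3][S-:6])c1`. C7 is the carbon joined to the aromatic ring, and N3 sits between C7 and S6. N3 carries the formal positive charge and S6 the formal negative one. The same aromatic ring bears a methyl carbonate group, in the meta position relative to the ring carbon that holds C7. The partner is `[CH2:8]=[CH:4]C`, with two alkene carbons: C4 holds the methyl group, and C8 is the methylene end. Reading the labels across, C7 binds C4 and S6 binds C8, so the methyl group ends up on the ring carbon next to C7.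

The drawn product is `COC(=O)Oc1cccc([C:7]2=[N:3][S:6][CH2:8][C@H:4]2C)c1`, and it holds a new five-membered ring. Walk around that ring and you meet C7, N3, S6, C8 and C4, and the formal charges are gone. C4 is a stereocentre there.

The step drawn here, read from left to right, is a 1,3-dipolar cycloaddition of a nitrile sulfide to an alkene.

Along the path the bonds change in one stage.

Now we can follow the path from the reactant end. The bond orders are of Wiberg's kind, in the IAO basis. Unless something else is named, an energy here is an electronic energy at B3LYP-D3(BJ)/def2-SVP in the gas phase, and a barrier is counted from the complex of the two partners. The atoms to watch are C7, C4, S6 and C8. 1% into the stretch of the path in which the bonds change, the electronic energy at B3LYP-D3(BJ)/def2-SVP in the gas phase stands at 8.6 kcal/mol above the complex of the two partners; C7-C4 is 2.72 Å long (bond order 0.05), S6-C8 is 3.02 Å long (0.06).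

Where does the transition state lie? The transition state comes at 37% of the stretch of the path in which the bonds change. How far have the bond changes come there? Judged by how far the bond changes have come, the transition state is early. How high does the path stand at that saddle point? The calculation gives a barrier of 14.1 kcal/mol in electronic energy above the complex of the two partners at B3LYP-D3(BJ)/def2-SVP in the gas phase. Beside it stands a barrier of 16.4 kcal/mol in electronic energy above the complex of the two partners at ωB97M-V/def2-TZVP//B3LYP-D3(BJ)/def2-SVP in the gas phase.

How long are C7-C4 and S6-C8 at the close of the stretch in which the bonds change? 100% into the stretch of the path in which the bonds change, the electronic energy at B3LYP-D3(BJ)/def2-SVP in the gas phase stands at 26.3 kcal/mol below the complex of the two partners; C7-C4 is 1.58 Å long (bond order 0.95), S6-C8 is 2.10 Å long (0.89).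

At 100% of that stretch the path is not yet at its end: the energy there lies 10.1 kcal/mol above the minimum at the product end of the path. The step as a whole has a -36.4 kcal/mol reaction energy in electronic energy between the minima at the two ends of the path at B3LYP-D3(BJ)/def2-SVP in the gas phase. This step's reaction energy is better taken from ωB97M-V/def2-TZVP, which on the same geometries gives -46.4 kcal/mol.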